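`C=C(C)[C:5](N)([C-:6]=[NH2+:3])[NH:8]N`

Let us start with the bonds. N8-C6 forms and N8-C5 breaks, and the nitrogen N8 is common to the two. Here is the whole change with its labels: `C=C(C)[C:5](N)([C-:6]=[NH2+:3])[NH:8]N>>C=C(C)/[C:5](N)=[C:6](/[NH:8]N)[NH2:3]`.

Look at the reactant `C=C(C)[C:5](N)([C-:6]=[NH2+:3])[NH:8]N` with me. C5 carries four things: the isopropenyl group, an amino group, the carbon C6, and N8, which belongs to the hydrazinyl group. C6 is drawn with a negative formal charge and a double bond to N3, which is drawn with a positive one. What does the product `C=C(C)/[C:5](N)=[C:6](/[NH:8]N)[NH2:3]` show? N8 now stands on C6, N3 is a plain amino nitrogen, and the formal charges are gone. C5-C6 rises to a double bond. C6-N3 drops to a single bond.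

So the hydrazinyl group moves from one carbon to its neighbour. Which atoms take part at the saddle point? N8, C5 and C6, and they form a ring of three atoms there.

That leaves you with three questions. Do the two bonds of N8 change one after the other? Where on the path does the transition state lie? And how high is the barrier?

Before any number, two conventions. For the energies, the level is B3LYP-D3(BJ)/def2-SVP in the gas phase and the energies are given in electronic energy, unless something else is named; a barrier is counted from the minimum at the reactant end of the path. For the bonds, by bond order is meant the Wiberg bond order in the IAO basis, by charge the IAO charge.

Now walk along the path from the reactant end. Keep your eye on N8 and on its two distances, the one to C5 and the one to C6. In the calculation, at 24% of the stretch of the path in which the bonds change the electronic energy at B3LYP-D3(BJ)/def2-SVP in the gas phase is 16.2 kcal/mol above the minimum at the reactant end of the path, with N8-C6 at 1.93 Å (bond order 0.34), N8-C5 at 1.53 Å (0.82).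

What about the sequence? Along the path N8-C6 changes before N8-C5.

Where is the top? According to the computed path, the transition state lies at 66% of the stretch of the path in which the bonds change.

Next, go past the top and look at the same two distances again on the product side. There at 76% of the stretch of the path in which the bonds change the electronic energy at B3LYP-D3(BJ)/def2-SVP in the gas phase is 25.7 kcal/mol above the minimum at the reactant end of the path, with N8-C6 at 1.52 Å (bond order 0.86), N8-C5 at 1.98 Å (0.31).

Compare the two points yourself, distance by distance and bond order by bond order; that is how you learn to see such a shift of a group between neighbouring carbons.

Now the last question, the height of the climb. For the path itself the optimised structures yield a barrier in electronic energy above the minimum at the reactant end of the path at B3LYP-D3(BJ)/def2-SVP in the gas phase that comes to 26.6 kcal/mol. A single-point energy on the same geometries comes out as a barrier in electronic energy above the minimum at the reactant end of the path at ωB97M-V/def2-TZVP//B3LYP-D3(BJ)/def2-SVP in the gas phase that comes to 30.2 kcal/mol.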